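Look first at what hangs on the reacting carbons. In the diene `[CH2:1]=[CH:7][C:9](=[CH2:5])CC` the inner carbon C9 carries an ethyl group, while C7 bears only hydrogen and the ends C1 and C5 are plain methylene groups. In the partner `[CH2:8]=[CH:2][N+](=O)[O-]` the nitro group sits on C2, and C8 is an unsubstituted methylene end. What has to happen to reach `CC[C:9]1=[CH:7][CH2:1][C@@H:2]([N+](=O)[O-])[CH2:8][CH2:5]1`? C1-C2 forms and C5-C8 forms, so a ring closes. C7-C9 rises to a double bond. C1-C7 drops to a single bond, C9-C5 drops to a single bond, and C2-C8 drops to a single bond. The reacting atoms make a ring of six at the saddle point, and the path treated is the exo one.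

How high would you place the climb from the drawings alone? The forecaster reasoned that the nitro group pulls electrons out of its double bond and that the ethyl group feeds the diene mildly. It expected this pairing to give a low barrier for a thermal cycloaddition, and it expected the exo approach to cost slightly extra. For the reaction energy the forecaster argued that three pi bonds are traded for two sigma bonds and one pi bond. It expected a strongly negative value that the nitro group would scarcely alter.

Now you need a convention: energies are given in electronic energy at ωB97M-V/def2-TZVP//B3LYP-D3(BJ)/def2-SVP in the gas phase, unless something else is named, and a barrier is counted from the separated molecules. For this saddle point the calculation finds a barrier of 15.2 kcal/mol in electronic energy above the separated molecules at ωB97M-V/def2-TZVP//B3LYP-D3(BJ)/def2-SVP in the gas phase. On that height, the blind forecast of 16.0 kcal/mol for the barrier in electronic energy above the separated molecules at ωB97M-V/def2-TZVP//B3LYP-D3(BJ)/def2-SVP in the gas phase lies 0.8 kcal/mol over the calculated value and counts as a hit. The other side of the step comes with a reaction energy in electronic energy between the separate, relaxed molecules of the two sides at ωB97M-V/def2-TZVP//B3LYP-D3(BJ)/def2-SVP in the gas phase that comes to -51.9 kcal/mol. The blind forecast of -40.0 kcal/mol for the reaction energy in electronic energy between the separate, relaxed molecules of the two sides at ωB97M-V/def2-TZVP//B3LYP-D3(BJ)/def2-SVP in the gas phase lies 11.9 kcal/mol over the calculated value.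

Is that the only barrier you can quote for this saddle point? There are several, one for each kind of energy. Zero-point energy is the vibrational energy that a molecule keeps even in its lowest state. With it included you get a barrier of 16.9 kcal/mol in electronic energy with zero-point energy above the separated molecules at ωB97M-V/def2-TZVP//B3LYP-D3(BJ)/def2-SVP in the gas phase. The next kind is the enthalpy, which brings a barrier of 16.2 kcal/mol in enthalpy above the separated molecules at ωB97M-V/def2-TZVP//B3LYP-D3(BJ)/def2-SVP in the gas phase. Then comes the free energy, where the same saddle point carries a barrier of 29.3 kcal/mol in free energy (harmonic, 1 atm) above the separated molecules at ωB97M-V/def2-TZVP//B3LYP-D3(BJ)/def2-SVP in the gas phase. What if the low modes are treated after Grimme? The result is a barrier of 30.2 kcal/mol in free energy (low modes after Grimme, 1 atm) above the separated molecules at ωB97M-V/def2-TZVP//B3LYP-D3(BJ)/def2-SVP in the gas phase. And what of the standard state? With the harmonic treatment you have a barrier of 27.4 kcal/mol in free energy (harmonic, 1 M) above the separated molecules at ωB97M-V/def2-TZVP//B3LYP-D3(BJ)/def2-SVP in the gas phase, and with the low modes after Grimme a barrier of 28.3 kcal/mol in free energy (low modes after Grimme, 1 M) above the separated molecules at ωB97M-V/def2-TZVP//B3LYP-D3(BJ)/def2-SVP in the gas phase.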